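How high is the barrier for `C[C:11]1=[CH:13][CH:1]=[C:2](c2ccoc2)[CH2:6][CH2:7]1.[CH:9]#[CH:5]>>C[c:11]1[cH:13][cH:1][c:2](-c2ccoc2)[cH:6][cH:7]1.[CH2:9]=[CH2:5]`, and how much does that number differ from one level of theory to the next?

Start with the bonds that have to be made and broken. H6-C6 breaks and C7-H7 breaks, while H6-C9 forms and H7-C5 forms. Now read the labels in the drawing. C6 and C7 are neighbours in a six-membered ring; C6 carries H6 and C7 carries H7. C6 is joined to C2, which bears the furan ring, and C7 is joined to C11, which bears the methyl group. The receiving atoms, C9 and C5, are the two ends of the triple bond. On the right-hand side, the ring of C1, C2, C6, C7, C11 and C13 is a benzene ring, and C9-C5 drops to a double bond.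

The step drawn here, read from left to right, is a transfer of two hydrogens from a cyclohexadiene to an alkyne, drawn as one step.

Now to the levels, and it helps to be clear about what was done. The saddle point and the minima on both sides were optimised at B3LYP-D3(BJ)/def2-SVP, and every other level here is a single point on those geometries. How high does the saddle point stand above the separated molecules? How much does that number change when the level changes? And what does each level give for the energy of the whole step?

Let me settle the convention: unless something else is named, an energy here is an electronic energy at B3LYP-D3(BJ)/def2-SVP in the gas phase and a barrier is counted from the separated molecules.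

Take the shifts first, and the barriers themselves afterwards. Start with the level that keeps the functional and swaps the basis set: with B3LYP-D3(BJ)/def2-SVP as the reference, B3LYP-D3(BJ)/6-31G(d)//B3LYP-D3(BJ)/def2-SVP gives a barrier, counted from the separated molecules, that is 1.9 kcal/mol higher, in electronic energy in the gas phase. The remaining level has another functional as well as another basis set: with B3LYP-D3(BJ)/def2-SVP as the reference, M06-2X/6-31G(d)//B3LYP-D3(BJ)/def2-SVP gives a barrier, counted from the separated molecules, that is 8.5 kcal/mol higher, in electronic energy in the gas phase.

Now the barriers themselves, with the reference level in front: the barrier in electronic energy above the separated molecules in the gas phase, always with the saddle point and the minima on both sides as optimised at B3LYP-D3(BJ)/def2-SVP, comes to 22.5 kcal/mol at B3LYP-D3(BJ)/def2-SVP, 24.4 kcal/mol at B3LYP-D3(BJ)/6-31G(d) and 31.0 kcal/mol at M06-2X/6-31G(d).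

The last question is the energy of the whole step, from the two molecules on the left to the two on the right. The calculation arrives at a -51.2 kcal/mol reaction energy in electronic energy between the separate, relaxed molecules of the two sides at B3LYP-D3(BJ)/def2-SVP in the gas phase. The single point with the other basis set gives a -52.3 kcal/mol reaction energy in electronic energy between the separate, relaxed molecules of the two sides at B3LYP-D3(BJ)/6-31G(d)//B3LYP-D3(BJ)/def2-SVP in the gas phase. The remaining level gives a -48.4 kcal/mol reaction energy in electronic energy between the separate, relaxed molecules of the two sides at M06-2X/6-31G(d)//B3LYP-D3(BJ)/def2-SVP in the gas phase.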